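`C=CC[N+:7](=[CH2:5])[O-:6].c1ccc([C:4]#[CH:2])nc1`

The nitrone nitrogen N7 carries an allyl group and is joined to the oxygen O6 and to the methylene end C5. On the alkyne, C4 carries a pyridine ring, attached through the ring carbon next to the pyridine nitrogen, and C2 carries one hydrogen. The step as drawn is `C=CC[N+:7](=[CH2:5])[O-:6].c1ccc([C:4]#[CH:2])nc1>>C=CC[N:7]1[CH2:5][CH:2]=[C:4](c2ccccn2)[O:6]1`. The step drawn here, read from left to right, is a 1,3-dipolar cycloaddition of a nitrone to an alkyne. In the nitrone, N7 bears a formal positive charge and a double bond to C5, and O6 bears a formal negative charge. The triple bond of the alkyne lies between C2 and C4. C5-C2 forms between the methylene carbon and the hydrogen-bearing alkyne carbon, and O6-C4 forms between the oxygen and the carbon holding the pyridine ring. C5-N7 drops to a single bond, and C2-C4 drops to a double bond. The product carries no formal charge, and its five-membered ring runs through N7, C5, C2, C4 and O6. The geometries are those optimised in the gas phase, and a solvent model enters by single-point energies on them; barriers are heights above the separated molecules; barriers are told in electronic energy, at B3LYP-D3(BJ)/def2-SVP. The barrier of this step is 3.6 kcal/mol in the gas phase, 7.0 kcal/mol in a conductor-like polarizable continuum model of acetonitrile, a shift of +3.4 kcal/mol with the change of medium. Among the steps counted for the class, 473 in all, this change of medium moves the barrier by +3.8 kcal/mol in the median; +2.3 kcal/mol to +5.1 kcal/mol covers eight of ten steps; this step belongs to those counted and lies within that span. Should a further step of the class come up, its barrier in the gas phase plus 3.8 kcal/mol stands for the one in the conductor-like model of acetonitrile, plus or minus 1.5 kcal/mol, the span's greatest distance from the median; such a margin leaves the continuum model's own error aside. For the step at hand, 3.6 kcal/mol plus 3.8 kcal/mol gives 7.4 kcal/mol; the barrier computed in the conductor-like model of acetonitrile is 7.0 kcal/mol; the two lie 0.4 kcal/mol apart, inside the margin; had nothing been added, 3.4 kcal/mol would lie between the two. With the geometries unchanged, a better level, ωB97M-V/def2-TZVP, gives this step a gas-phase barrier of 10.8 kcal/mol.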